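Start with the frontier orbitals, and first with whose they are: partner A is `[O-:4][N+:6]1=[CH:5]CCC1`, which bears O4, C5 and N6, and partner B is `CC[CH:2]=[S:3]`, which bears C2 and S3. Throughout, unless the sentence names something else, read every energy as electronic energy at ωB97M-V/def2-TZVP on geometries from B3LYP-D3(BJ)/def2-SVP in the gas phase and every barrier as measured from the separated molecules. The calculation places the HOMO of partner A at -5.8 eV at B3LYP-D3(BJ)/def2-SVP and the LUMO of partner A at -0.4 eV at B3LYP-D3(BJ)/def2-SVP. Partner B has the HOMO of partner B at -6.0 eV at B3LYP-D3(BJ)/def2-SVP and the LUMO of partner B at -2.1 eV at B3LYP-D3(BJ)/def2-SVP. These four energies say nothing until we know which atoms have to meet. The drawing tells us: `C1C[N+:6]([O-:4])=[CH:5]C1.CC[CH:2]=[S:3]>>CC[C@H:2]1[O:4][N:6]2CCC[C@@H:5]2[S:3]1`.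

The step drawn here, read from left to right, is a 1,3-dipolar cycloaddition of a nitrone to a thiocarbonyl group.

Read off the structures, two bonds form: C5-S3 and O4-C2. In the five-membered ring of partner A, N6 carries the formal plus charge and is double-bonded to C5, while O4 carries the formal minus charge. C5-N6 drops to a single bond, and S3-C2 drops to a single bond. An ethyl group sits on C2. The product keeps the ring of partner A and adds a new ring of five atoms: C2, O4, N6, C5 and S3.

Which pair of frontier orbitals lies closer, and which partner gives up electrons? The gap from the HOMO of partner B to the LUMO of partner A at B3LYP-D3(BJ)/def2-SVP, 5.6 eV, is larger than the gap from the HOMO of partner A to the LUMO of partner B at B3LYP-D3(BJ)/def2-SVP, 3.7 eV. An orbital gap alone leaves open whether charge really moves, so that has to be checked. Here charges are IAO charges and bond orders are Wiberg bond orders in the IAO basis, at B3LYP-D3(BJ)/def2-SVP. Partner A has given up 0.17 e of charge at the transition state, and partner B has taken up 0.17 e of charge at the transition state.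

How long are the new bonds at the saddle point? The optimised structure has lengths of 2.58 Å for C5-S3 and 1.98 Å for O4-C2 at the transition state. Set beside these stand C5-S3 measuring 1.88 Å at the product end of the path and O4-C2 measuring 1.43 Å. Lengths alone do not tell us how far each bond has come, so what do the bond orders say? The bond order of C5-S3 at the transition state, 0.28, is smaller than that of O4-C2, 0.40. C5-S3 has made 25% of its change in bond order at the transition state, and O4-C2 has made 35% of its change in bond order. The two forming bonds have made 30% of their change in bond order on average, and this is an early transition state.

And the bonds within each partner? The same structure has C5-N6 with a bond order of 1.45 at the transition state, S3-C2 with a bond order of 1.48 and O4-N6 with a bond order of 1.20. Is there any intermediate to account for? Along the path the bonds change in one stage.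

What does it cost to bend each partner into shape? The electronic distortion energy of partner A at B3LYP-D3(BJ)/def2-SVP in the gas phase, 7.4 kcal/mol, and that of partner B, 6.6 kcal/mol, are about the same. Against that cost stands an electronic interaction energy of -24.7 kcal/mol between the two distorted partners at the transition state at B3LYP-D3(BJ)/def2-SVP in the gas phase.

Only now, how high is the step? The calculation gives a barrier of -6.8 kcal/mol at ωB97M-V/def2-TZVP//B3LYP-D3(BJ)/def2-SVP in the gas phase, in electronic energy, above the separated molecules. Beside it stands a barrier of 2.0 kcal/mol at ωB97M-V/def2-TZVP//B3LYP-D3(BJ)/def2-SVP in the gas phase, in electronic energy, above the complex of the two partners. The minus sign means that the saddle point lies below the separated molecules, which first bind to a complex 8.8 kcal/mol below them.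

Where does the step end? The two sides differ by a -33.2 kcal/mol reaction energy at ωB97M-V/def2-TZVP//B3LYP-D3(BJ)/def2-SVP in the gas phase, in electronic energy, between the separate, relaxed molecules of the two sides.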